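Question: for the rearrangement `FC(F)(F)[C:6]([S:1][CH2:8][CH:7]=[CH2:9])=[CH2:2]>>FC(F)(F)[C:6](=[S:1])[CH2:2][CH2:9][CH:7]=[CH2:8]`, follow the changing bonds along the computed path, locate the transition state and give the barrier.

The bonds change in a ring of six atoms: S1, C6, C2, C9, C7 and C8. In the reactant `FC(F)(F)[C:6]([S:1][CH2:8][CH:7]=[CH2:9])=[CH2:2]` five of the six links of that ring are already there. S1 is bonded to C6 and to C8. C6 carries the trifluoromethyl group and is joined to the methylene end C2 by a double bond. C8 is a methylene group bonded to C7, and C7 is joined to the methylene end C9 by a double bond. The one link that is missing lies between the two methylene ends, C2 and C9.

The product `FC(F)(F)[C:6](=[S:1])[CH2:2][CH2:9][CH:7]=[CH2:8]` shows what has to happen. C2-C9 forms. S1-C8 breaks. The other four links change their order as drawn: C6-S1 rises to a double bond, C8-C7 rises to a double bond, C2-C6 drops to a single bond and C7-C9 drops to a single bond. The sulfur atom, which held two carbon atoms in the reactant, ends up bound to C6 alone, and C8 becomes a terminal methylene end. The shape of the ring of reacting atoms at the transition state is boat.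

Three questions are open. Where do C2 and C9 stand, and what has become of S1-C8, at the start of the stretch in which the bonds change? Where on that stretch does the transition state lie? How high is the barrier?

Two conventions are needed to read the answers. For the bonds, bond orders are Wiberg bond orders in the IAO basis and charges are IAO charges. For the energies, what follows is electronic energy at B3LYP-D3(BJ)/def2-SVP in the gas phase wherever nothing else is named, with each barrier counted from the minimum at the reactant end of the path.

Start at the reactant end and look at the gap between the two methylene ends and at the bond from sulfur to the allyl carbon: at 3% of the stretch of the path in which the bonds change the electronic energy at B3LYP-D3(BJ)/def2-SVP in the gas phase is 6.4 kcal/mol above the minimum at the reactant end of the path, with C2-C9 at 2.78 Å (bond order 0.04), S1-C8 at 1.94 Å (0.88).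

The next thing to look at is the top of the profile, with the same two contacts in view. In the calculation, the transition state comes at 50% of the stretch of the path in which the bonds change, and judged by how far the bond changes have come, the transition state is central. The molecule there is described as follows: at 50% of the stretch of the path in which the bonds change the electronic energy at B3LYP-D3(BJ)/def2-SVP in the gas phase is 20.8 kcal/mol above the minimum at the reactant end of the path, with C2-C9 at 2.16 Å (bond order 0.42), S1-C8 at 2.43 Å (0.40).

How far along the stretch does each of the two bonds reach the midpoint of its own change? For the breaking bond, S1-C8 is half changed at 45% of the stretch of the path in which the bonds change. For the forming bond, C2-C9 is half changed at 54% of that stretch. Is there any intermediate between reactant and product? On this the result is that the path runs in one stage.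

That leaves the height of the climb. The path's own profile yields a barrier of 20.8 kcal/mol in electronic energy above the minimum at the reactant end of the path at B3LYP-D3(BJ)/def2-SVP in the gas phase. A single-point energy on the same geometries gives a barrier of 28.9 kcal/mol in electronic energy above the minimum at the reactant end of the path at ωB97M-V/def2-TZVP//B3LYP-D3(BJ)/def2-SVP in the gas phase.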